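Note to self: read the partners as drawn before anything else. The alkene `CO/[CH:1]=[CH:9]/[N+](=O)[O-]` has a methoxy group on C1 and a nitro group on C9, drawn trans across the C1-C9 double bond. Each reacting alkene carbon carries one group and one hydrogen. The diene `[CH2:4]=[CH:3][CH:8]=[CH2:5]` carries no groups at all: C4 and C5 are its methylene ends, C3 and C8 its two inner carbons. The whole change, with labels, is `[CH2:4]=[CH:3][CH:8]=[CH2:5].CO/[CH:1]=[CH:9]/[N+](=O)[O-]>>CO[C@H:1]1[CH2:4][CH:3]=[CH:8][CH2:5][C@@H:9]1[N+](=O)[O-]`. C4-C1 forms, and C5-C9 forms. C3-C8 rises to a double bond. C4-C3 drops to a single bond, C8-C5 drops to a single bond, and C1-C9 drops to a single bond. In the drawn product the methoxy group stays on C1 and the nitro group stays on C9, neighbours on a six-membered ring with the C3-C8 double bond across from them.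

The fork here is a matter of name: both paths change exactly this set of bonds. The endo path ends in `CO[C@H:1]1[CH2:4][CH:3]=[CH:8][CH2:5][C@@H:9]1[N+](=O)[O-]`. The exo path ends in `CO[C@@H:1]1[CH2:4][CH:3]=[CH:8][CH2:5][C@H:9]1[N+](=O)[O-]`. The two drawings differ in the stereo marks at C1 and C9 and are mirror images, but the hand drawn is arbitrary: each path gives both enantiomers. On each path the reacting atoms form a ring of six atoms at the transition state.

What would one guess from the structures alone? The forecaster reasoned that the nitro group would tuck under the diene on the endo path. It thought that this group could interact through space with the developing pi system at C3 and C8, and that this contact would stabilise the endo transition state slightly. The forecaster reasoned that the methoxy group would offer no comparable overlap on the exo path, and that its lone pairs might meet the diene pi cloud with mild repulsion. The forecaster expected that the endo path would have the lower barrier.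

Convention for the energies: energies are given in electronic energy at ωB97M-V/def2-TZVP//B3LYP-D3(BJ)/def2-SVP in the gas phase, unless something else is named, and a barrier is counted from the separated molecules. The blind forecast that the endo path would have the lower barrier does not hold: the barrier in electronic energy above the separated molecules at ωB97M-V/def2-TZVP//B3LYP-D3(BJ)/def2-SVP in the gas phase on the endo path, 22.8 kcal/mol, and that on the exo path, 22.9 kcal/mol, are about the same.

Now the geometry, one saddle point at a time. Start with the pair of forming bonds on the endo path. C4-C1 at the endo transition state, 2.14 Å, is shorter than C5-C9, 2.27 Å. Then the exo path. C5-C9 at the exo transition state, 2.31 Å, is longer than C4-C1, 2.10 Å.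

Putting the two barriers against each other, the barrier in electronic energy above the separated molecules at ωB97M-V/def2-TZVP//B3LYP-D3(BJ)/def2-SVP in the gas phase of the exo path and that of the endo path lie 0.1 kcal/mol apart, which counts as about the same. The endo path and the exo path lie too close to name a winner.

What differs between the two saddle points? Bond by bond, C4-C1 at the endo transition state, 2.14 Å, is longer than that bond at the exo transition state, 2.10 Å, while C5-C9 at the exo transition state, 2.31 Å, is longer than that bond at the endo transition state, 2.27 Å. Distances are one measure, bond orders another. By bond order is meant the Wiberg bond order in the IAO basis, at B3LYP-D3(BJ)/def2-SVP. The two paths are about the same in the share of its change in bond order that C4-C1 has made and the share of its change in bond order that C5-C9 has made, all at the transition state. The transition state is early in both paths.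

The product side comes next: the reaction energy in electronic energy between the separate, relaxed molecules of the two sides at ωB97M-V/def2-TZVP//B3LYP-D3(BJ)/def2-SVP in the gas phase on the endo path, -45.6 kcal/mol, and that on the exo path, -45.6 kcal/mol, are about the same. The two saddle points also carry a second pair of barriers: the barrier in electronic energy above the separated molecules at B3LYP-D3(BJ)/def2-SVP in the gas phase on the endo path, 16.2 kcal/mol, and that on the exo path, 16.3 kcal/mol, are about the same.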